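`CCC[C@H:8]([CH:5]=[CH2:1])[O:4][C:9](C(Cl)(Cl)Cl)=[NH:6]`

The reactant carries a propyl group on C8, and C8 also holds the oxygen O4. Next to C8 stands C5, doubly bonded to the methylene end C1. O4 leads on to C9, which bears a trichloromethyl group and is doubly bonded to N6, a nitrogen with one hydrogen.

The step as drawn is `CCC[C@H:8]([CH:5]=[CH2:1])[O:4][C:9](C(Cl)(Cl)Cl)=[NH:6]>>CCC/[CH:8]=[CH:5]\[CH2:1][NH:6][C:9](C(Cl)(Cl)Cl)=[O:4]`. Which bonds does it change? N6-C1 forms and O4-C8 breaks. C9-O4 rises to a double bond and N6-C9 drops to a single bond. C8-C5 rises to a double bond and C5-C1 drops to a single bond. The product is thus an amide whose nitrogen N6 is joined to the methylene carbon C1, with the propyl group on the new alkene.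

The step drawn here, read from left to right, is a [3,3]-sigmatropic rearrangement of an allylic imidate to an amide (the Overman type).

What number belongs to the saddle point of this step, and does that number change with the kind of energy, the level and the medium? A convention comes first: energies are given in electronic energy at ωB97M-V/def2-TZVP//B3LYP-D3(BJ)/def2-SVP in the gas phase and a barrier is counted from the reactant at its lowest located minimum, unless something else is named. On that footing the step has a 33.6 kcal/mol barrier in electronic energy above the reactant at its lowest located minimum at ωB97M-V/def2-TZVP//B3LYP-D3(BJ)/def2-SVP in the gas phase.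

What do the other kinds of energy make of it? Zero-point energy is the energy of vibration that every molecule retains in its vibrational ground state. Counting it, the step has a 32.4 kcal/mol barrier in electronic energy with zero-point energy above the reactant at its lowest located minimum at ωB97M-V/def2-TZVP//B3LYP-D3(BJ)/def2-SVP in the gas phase. Enthalpy gives a 32.0 kcal/mol barrier in enthalpy above the reactant at its lowest located minimum at ωB97M-V/def2-TZVP//B3LYP-D3(BJ)/def2-SVP in the gas phase. Free energy gives a 33.4 kcal/mol barrier in free energy (harmonic, 1 atm) above the reactant at its lowest located minimum at ωB97M-V/def2-TZVP//B3LYP-D3(BJ)/def2-SVP in the gas phase. A separate treatment of the low modes gives a 33.1 kcal/mol barrier in free energy (low modes after Grimme, 1 atm) above the reactant at its lowest located minimum at ωB97M-V/def2-TZVP//B3LYP-D3(BJ)/def2-SVP in the gas phase. The standard state is the next thing to vary, and the calculation arrives at a 33.4 kcal/mol barrier in free energy (harmonic, 1 M) above the reactant at its lowest located minimum at ωB97M-V/def2-TZVP//B3LYP-D3(BJ)/def2-SVP in the gas phase. With both changes in place, the step has a 33.1 kcal/mol barrier in free energy (low modes after Grimme, 1 M) above the reactant at its lowest located minimum at ωB97M-V/def2-TZVP//B3LYP-D3(BJ)/def2-SVP in the gas phase.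

How do these kinds compare on the level of the geometries? There, the barrier, counted from the reactant at its lowest located minimum, falls by 1.2 kcal/mol when electronic energy with zero-point energy takes the place of electronic energy at B3LYP-D3(BJ)/def2-SVP in the gas phase. Likewise, the barrier, counted from the reactant at its lowest located minimum, falls by 1.6 kcal/mol when enthalpy takes the place of electronic energy at B3LYP-D3(BJ)/def2-SVP in the gas phase. For the free energy, the barrier, counted from the reactant at its lowest located minimum, moves by 0.2 kcal/mol when free energy (harmonic, 1 M) takes the place of electronic energy at B3LYP-D3(BJ)/def2-SVP in the gas phase: the two values count as about the same.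

What happens when the geometries stay and the method changes? Side by side, the barrier in electronic energy above the reactant at its lowest located minimum in the gas phase, always with the saddle point and the minima on both sides as optimised at B3LYP-D3(BJ)/def2-SVP, comes to 28.3 kcal/mol at B3LYP-D3(BJ)/def2-SVP, 26.4 kcal/mol at B3LYP-D3(BJ)/6-31G(d), 27.0 kcal/mol at B3LYP-D3(BJ)/def2-TZVP, 32.7 kcal/mol at ωB97X-D/6-311+G(d,p) and 33.6 kcal/mol at ωB97M-V/def2-TZVP.

Each change can also be read on its own. Staying with the same functional, from B3LYP-D3(BJ)/def2-SVP to B3LYP-D3(BJ)/6-31G(d)//B3LYP-D3(BJ)/def2-SVP the barrier, counted from the reactant at its lowest located minimum, falls by 1.9 kcal/mol; both barriers are in electronic energy in the gas phase. Likewise, from B3LYP-D3(BJ)/def2-SVP to B3LYP-D3(BJ)/def2-TZVP//B3LYP-D3(BJ)/def2-SVP the barrier, counted from the reactant at its lowest located minimum, falls by 1.3 kcal/mol; both barriers are in electronic energy in the gas phase. A change of functional enters too: from B3LYP-D3(BJ)/def2-SVP to ωB97X-D/6-311+G(d,p)//B3LYP-D3(BJ)/def2-SVP the barrier, counted from the reactant at its lowest located minimum, rises by 4.4 kcal/mol; both barriers are in electronic energy in the gas phase.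

What does a continuum around the molecule do to the barrier? For one solvent, going from the gas phase to a conductor-like polarizable continuum model of acetonitrile at B3LYP-D3(BJ)/def2-SVP, in electronic energy, lowers the barrier, counted from the reactant at its lowest located minimum, by 1.5 kcal/mol. With the other model of that solvent, going from the gas phase to the SMD (solvation model based on density) continuum model of acetonitrile at B3LYP-D3(BJ)/def2-SVP, in electronic energy, lowers the barrier, counted from the reactant at its lowest located minimum, by 2.1 kcal/mol. For the second solvent, going from the gas phase to a conductor-like polarizable continuum model of toluene at B3LYP-D3(BJ)/def2-SVP, in electronic energy, moves the barrier, counted from the reactant at its lowest located minimum, by 0.8 kcal/mol: the two values count as about the same. With its other model, going from the gas phase to the SMD (solvation model based on density) continuum model of toluene at B3LYP-D3(BJ)/def2-SVP, in electronic energy, lowers the barrier, counted from the reactant at its lowest located minimum, by 1.3 kcal/mol.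

Where does the step lead? The step shows a -23.5 kcal/mol reaction energy in electronic energy between the minima at the two ends of the path at B3LYP-D3(BJ)/def2-SVP in the gas phase. It has a -19.1 kcal/mol reaction energy in electronic energy between the minima at the two ends of the path at ωB97M-V/def2-TZVP//B3LYP-D3(BJ)/def2-SVP in the gas phase.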